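A: On both sides of this step sit the same fused rings, with their fluorine and their chlorinated aryl group, and the same ruthenium centre keeps its other hydride: `F[C@H]1Cc2nn(-c3c(Cl)cc(C(F)(F)F)cc3Cl)cc2[C:4]1=[O:2].[RuH2:1]<-1<-2(<-[C-]#[O+])<-[P](C)(C)CC[NH:3]1CC[P]2(C)C>>F[C@H]1Cc2nn(-c3c(Cl)cc(C(F)(F)F)cc3Cl)cc2[C@H:4]1[O-:2].[RuH+:1]<-1<-2(<-[P](C)(CC[NH:3]1CC[P]2(C)C)C)<-[C-]#[O+]`

B: At the start Ru1 bears carbon monoxide and an amine pincer with two dimethylphosphino arms. The two molecules lie together as a single complex at the start. The ketone carbon C4 lies in the ring beside the carbon bearing fluorine, and the amine nitrogen N3 carries H3.

A: What moves?

B: The drawing shows a hydride transfer from ruthenium to a carbonyl carbon, which gives an ion pair. As drawn, C4-H1 forms while Ru1-H1 breaks. In the drawing, C4 becomes a stereocentre.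

A: Both geometries and energies were obtained with a neural network potential, OrbMol v2.

B: And the forecast?

A: The forecaster had the structures, the type of step, the method and a remark on the start, but no number. The forecaster reasoned that the two hydrides, lying opposite each other across ruthenium, weakened each other's bonds strongly, which left H1 very hydridic and its bond to Ru1 easy to stretch. It judged that the compact pincer and the small, electron-rich phosphino arms added to this push and left the hydride open to approach, while carbon monoxide offset it only in part. It also judged the acceptor strong, as the ketone at C4 sits beside a carbon bearing fluorine and is conjugated to a fused ring carrying a strongly electron-poor aryl group, which lowered the acceptor orbital and stabilised the developing alkoxide. It expected the N3-H3 bond to hydrogen-bond to O2 from the start and to tighten as charge gathered on O2, assisting the transfer without H3 moving fully, and it reasoned that such a pre-organised complex pointed to a low barrier. It weighed the cost of separating charge in the gas phase against two ions staying in contact, held by a strong hydrogen bond and by attraction between the cationic metal and the alkoxide, and it settled on a step slightly uphill. It reasoned that the saddle point then lay central to slightly late, with C4-H1 still long and Ru1-H1 only moderately stretched.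

B: Where did the moving hydride sit at the top?

A: At the transition state C4-H1 comes to 1.58 Å. The guess for C4-H1 at the transition state, 1.60 Å, proved 0.02 Å too long. Ru1-H1 is 1.76 Å at the saddle. The guess for Ru1-H1 at the transition state, 1.87 Å, proved 0.11 Å too long. At the transition state the angle Ru1-H1-C4 comes to 142°. At the transition state O2-C4 is 1.24 Å.

B: And the hydrogen on nitrogen?

A: N3-H3 is 1.03 Å in the transition structure. O2···H3 is 1.97 Å in the transition state. At the saddle point the angle N3-H3-O2 comes to 146°. H3 stays on N3, and at the end it holds O2 in an ion pair, and its own move was not followed. Ru1-N3 reads 2.18 Å at the transition state.

B: What about the hydride once it has arrived?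

A: It is not drawn, but at the end H1 is still held by Ru1 as well. No bond lengths are given for the start and the end, as too few were checked.

B: Now the energies.

A: OrbMol v2 aims to copy ωB97M-V/def2-TZVPD, and a small network trained at this level on like steps corrected the electronic energies. The electronic energies contain no zero-point energy, while a hydrogen moves in this step. Energies are gas-phase electronic energy, counted from the starting form. The hydride crosses a 5.1 kcal/mol barrier. One conformer and arrangement of the partners was followed, and a lower one is not ruled out. On the barrier the forecaster said 7.0 kcal/mol, which is 1.9 kcal/mol too high.

B: And the end of the step?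

A: The second minimum sits 3.7 kcal/mol above the first. The guess for end minus start, 2.0 kcal/mol, turned out 1.7 kcal/mol too low. That leaves a barrier that comes to 1.4 kcal/mol for the way back. One barrier of the step, forward or back, lies near the method's error. Just this step of the cycle was calculated.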